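`C[C:6](c1ccccc1)([CH3:3])[O:5][CH:8]=[O:9]>>C[C:6](c1ccccc1)=[CH2:3].[O:5]=[CH:8][OH:9]`

`CC(C)[C:6](C)([CH3:3])[O:5][CH:8]=[O:9]>>CC(C)[C:6](C)=[CH2:3].[O:5]=[CH:8][OH:9]`

The two reactions shown share their class: either one, taken from left to right as drawn, is an ester pyrolysis (syn elimination of an acid from a carboxylic or carbonic ester).

The single change between the two structures is the group on C6: a phenyl group in the phenyl member, an isopropyl group in the isopropyl member. The left-hand side of each reaction holds one molecule, a formate ester. In it, O5 joins the formyl carbon C8 to the tertiary carbon C6, O9 is the carbonyl oxygen on C8, and C3 is a methyl carbon on C6 that carries H3. The right-hand side holds two molecules: an alkene containing C3 and C6, and formic acid containing O5, C8, O9 and H3. In both members the H3-O9 bond forms, while the H3-C3 and C6-O5 bonds break. C3-C6 rises to a double bond, O5-C8 rises to a double bond, and C8-O9 drops to a single bond. The changed group sits directly on C6, an atom whose bonds change. On the left-hand side, that carbon also bears O5; on the right-hand side, it is one end of the C3-C6 double bond of the alkene. The atom attached to C6 is a ring carbon in the phenyl member and the central carbon of the isopropyl group in the isopropyl member.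

Neither the level nor the medium changes: each number is a reaction energy at B3LYP-D3(BJ)/def2-SVP in the gas phase; reaction energies are ranked with their signs, the more negative being the lower, and not ranked at 1.0 kcal/mol or less apart; one definition serves both members: right-hand side less left-hand side, taken between the separate, relaxed molecules of the two sides; the same structures, optimised at B3LYP-D3(BJ)/def2-SVP, are used for both kinds of energy, and the harmonic frequencies come from that level; in the zero-point-corrected energy each molecule's electronic energy is raised by the zero-point energy of its harmonic vibrations.

In electronic energy the phenyl member shows a reaction energy of 17.9 kcal/mol, the isopropyl member one of 20.6 kcal/mol; the two differ by 2.7 kcal/mol, with the phenyl member the lower.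

The reaction energies in the zero-point-corrected energy are 15.6 kcal/mol (the phenyl member) and 17.8 kcal/mol (the isopropyl member): a difference of 2.2 kcal/mol, and the phenyl member lies lower.

Run the isopropyl member's reaction forwards and the phenyl member's backwards, on paper: the energy of that exchange is the isopropyl member's reaction energy less the phenyl member's.

As the kind of energy changes, the phenyl member's reaction energy shifts by -2.3 kcal/mol, the isopropyl member's by -2.8 kcal/mol; that takes the difference from +2.7 kcal/mol to +2.2 kcal/mol: a change of 0.5 kcal/mol.

In this class, where 156 pairs of 168 reactions are counted, a pair's difference changes by a median of 0.2 kcal/mol, against 3.0 kcal/mol for a reaction energy alone, both as sizes; in eight pairs out of ten the change is 0.4 kcal/mol or less; of 87 pairs with a lower member in electronic energy, that member is still the lower in the zero-point-corrected energy in 84, the other one in none, and the call is too close in 3; this pair is part of that count.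

Looking ahead to the next pair of this class, the difference in electronic energy is kept as the estimate in the zero-point-corrected energy, with 0.4 kcal/mol either way covering eight cases out of ten; in 84 of the 87 ranked pairs the lower member stays the same; the 0.2 kcal/mol of a difference compares with 3.0 kcal/mol for a reaction energy on its own: at least double; the counts compare one setting with the other and give no verdict on the harmonic treatment.

This pair: a change of 0.5 kcal/mol in the difference, outside the 0.4 kcal/mol that covers eight pairs in ten; in electronic energy as in the zero-point-corrected energy, the lower reaction energy belongs to the phenyl member.

How often such an estimate holds was counted on some computed cases of the class; for further cases it may hold less often.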